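`C/[N+:2]([CH2-:7])=[CH:4]\C#N.C/[CH:9]=[CH:1]/C#N>>C[N:2]1[CH2:7][C@@H:1](C#N)[C@H:9](C)[C@@H:4]1C#N`

`C/[N+:2]([CH2-:7])=[CH:4]\C#N.CS(=O)(=O)/[CH:1]=[CH:9]/C>>CS(=O)(=O)[C@@H:1]1[CH2:7][N:2](C)[C@@H:4](C#N)[C@H:9]1C`

The pair shown is made of two reactions of a single class: from left to right as drawn, a 1,3-dipolar cycloaddition of an azomethine ylide to an alkene each time.

The single change between the two structures is the group on C1: a cyano group in the cyano member, a methylsulfonyl group in the methylsulfonyl member. Two molecules stand on the left-hand side of each reaction. One is the azomethine ylide, the same molecule in both members: its methylene end C7 carries the formal negative charge and is bonded to N2, which carries the formal positive charge and a methyl group and is double-bonded to C4, and C4 bears a cyano group. The other is the alkene, whose double bond is C9-C1, with a methyl group on C9 and the changed group on C1. One molecule stands on the right-hand side of each reaction: an uncharged five-membered ring of four carbons and one nitrogen. In both members C4-C9 forms and C7-C1 forms, and C9-C1 drops to a single bond. The carbon-nitrogen double bond of the ylide is gone, and so are its two formal charges. On both sides the changed group sits directly on C1, an atom whose bonds change: an alkene carbon on the left, a ring carbon bonded to C7 and C9 on the right.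

What is compared throughout is the electronic reaction energy in the gas phase; either member's reaction energy is a difference between the separate, relaxed molecules of the two sides: right-hand side less left-hand side; two reaction energies within 1.0 kcal/mol of each other are too close to call; otherwise the more negative one is named as the lower; the structures of reactants and products were optimised once, at B3LYP-D3(BJ)/def2-SVP, and both levels use them. The cyano member has a reaction energy of -57.8 kcal/mol at M06-2X/def2-TZVP, the methylsulfonyl member one of -61.4 kcal/mol: a difference of 3.6 kcal/mol, and the methylsulfonyl member lies lower. Taken at ωB97M-V/def2-TZVP, the reaction energy is -62.6 kcal/mol in the cyano member's case and -66.2 kcal/mol in the methylsulfonyl member's: a difference of 3.6 kcal/mol, and the methylsulfonyl member lies lower. Run the methylsulfonyl member's reaction forwards and the cyano member's backwards, on paper: the energy of that exchange is the methylsulfonyl member's reaction energy less the cyano member's. Putting ωB97M-V/def2-TZVP in place of M06-2X/def2-TZVP shifts the cyano member's reaction energy by -4.8 kcal/mol and the methylsulfonyl member's by -4.8 kcal/mol: the difference stays at -3.6 kcal/mol, the same to the tenth. In this class, where 381 pairs of 354 reactions are counted, a pair's difference changes by a median of 0.3 kcal/mol, against 4.5 kcal/mol for a reaction energy alone, both as sizes; in eight pairs out of ten the change is 0.7 kcal/mol or less; ranking is possible at M06-2X/def2-TZVP for 293 pairs: at ωB97M-V/def2-TZVP the ranking comes out the same in 272, opposite in none, too close to call in 21; this pair was itself counted. On a further pair from this class, the difference at ωB97M-V/def2-TZVP can be put equal to the one at M06-2X/def2-TZVP, a rule that is off by 0.7 kcal/mol or less eight times out of ten; the lower member stays the lower in 272 of 293 pairs that can be ranked; for a single reaction energy the median shift is 4.5 kcal/mol, two times the difference's 0.3 kcal/mol or more; agreement between the two settings is counted; the accuracy of either level is a separate matter. In this pair the difference is the same to the tenth at both settings, within the rule's 0.7 kcal/mol; at M06-2X/def2-TZVP as at ωB97M-V/def2-TZVP, the lower reaction energy belongs to the methylsulfonyl member.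

How often such an estimate holds was counted on some computed cases of the class; for further cases it may hold less often.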